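Which bonds have to be made and broken in the step `[H]/[N:6]=[CH:2]\CO.N[CH2:1][CH2:7][OH:3]>>[O:3]=[CH2:7].N[CH2:1][CH:2](CO)[NH2:6]`, what sits at the reacting atoms, and how high is its barrier? The bonds to be made are C1-C2 and N6-H3, and the bonds to be broken are C1-C7 and O3-H3; in the same step C7-O3 rises to a double bond and C2-N6 drops to a single bond. The steps of its class are taken from two public data sets and computed anew: those in which the same pattern of bonds between the same elements forms, breaks and changes in order.

One reactant, `[H]/[N:6]=[CH:2]\CO`, is an imine. Its double bond C2-N6 joins C2, which bears one hydrogen and a hydroxymethyl group, to N6, which bears one hydrogen. The other reactant, `N[CH2:1][CH2:7][OH:3]`, is an amino alcohol with a chain of two carbons. C1 bears an amino group and two hydrogens, C7 bears O3 and two hydrogens, and O3 carries H3. The amino group on C1 and the hydroxymethyl group on C2 are spectators as drawn: none of their own bonds is on the list of changes. At the saddle point the reacting atoms C1, C2, N6, H3, O3 and C7 form a ring of six atoms. Two molecules go in and two come out. C7 and O3 come away as formaldehyde, `[CH2:7]=[O:3]`, with C7 still bearing its two hydrogens. The other product, `N[CH2:1][CH:2]([NH2:6])CO`, is a diamino alcohol with the new C1-C2 bond: C2 now bears C1, N6, one hydrogen and the hydroxymethyl group, and N6 is an amino group that holds the former H3.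

Electronic energies in the gas phase, barriers from the separated molecules; both levels on geometries from B3LYP-D3(BJ)/def2-SVP. The barrier of this step: 66.0 kcal/mol at M06-2X/def2-TZVP; 66.9 kcal/mol at ωB97M-V/def2-TZVP; the move, +0.9 kcal/mol. Its class, 130 steps computed alike, has a median of +0.6 kcal/mol for that change, with eight of ten from -0.6 kcal/mol to +1.4 kcal/mol: this step lies inside that span. What to allow for on a next step of this class computed alike: 1.2 kcal/mol around the barrier at M06-2X/def2-TZVP with the class's median added, as in eight of ten or more of these steps. This step's own sum, 66.6 kcal/mol, misses its barrier at ωB97M-V/def2-TZVP by 0.3 kcal/mol: within the allowance; with nothing added the two barriers lie 0.9 kcal/mol apart; this step is itself among the 130 steps counted.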